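One atom separates these two reactions: the partner `[CH:7]#[C:4]Br` carries bromine on C4, and the partner `C#CCl` carries chlorine on that same carbon. Everything else is shared, including the other reactant, `O=Cc1cccc(C#[N+][S-])c1`, with its aldehyde group on the benzene ring. Drawn with its labels, the bromo member is `O=Cc1cccc([C:2]#[N+:5][S-:3])c1.Br[C:4]#[CH:7]>>O=Cc1cccc(-[c:2]2[n:5][s:3][cH:7][c:4]2Br)c1`, and the chloro member is `O=Cc1cccc([C:2]#[N+:5][S-:3])c1.Cl[C:4]#[CH:7]>>O=Cc1cccc(-[c:2]2[n:5][s:3][cH:7][c:4]2Cl)c1`.

Before asking about energies, read the drawings. C2 and S3 are the ends of the chain C2, N5, S3. C4 and C7 are the two carbons of the triple bond, and C7 bears hydrogen. Two bonds form, C2-C4 and S3-C7, and the product carries a five-membered ring holding nitrogen and sulfur. The halogen therefore stands on an atom that gains a bond, and that atom is directly bonded to C7, the other carbon that gains one.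

This leaves three things to establish. Does swapping the halogen alter the barrier at all? Does it disturb the balance between the two new bonds? Does it alter where the step ends? None of these can be read off a drawing.

What follows is electronic energy at ωB97M-V/def2-TZVP on geometries from B3LYP-D3(BJ)/def2-SVP in the gas phase wherever nothing else is named, with each barrier counted from the separated molecules. The barrier comes before anything else, and the calculation answers plainly: from the chloro member to the bromo member the barrier in electronic energy above the separated molecules at ωB97M-V/def2-TZVP//B3LYP-D3(BJ)/def2-SVP in the gas phase goes down by 1.4 kcal/mol, from 12.1 kcal/mol to 10.7 kcal/mol.

A barrier alone says nothing about the structure at its top, so each transition state needs examining. The halogen stands on C4. The bond to ask about at the outset is C2-C4, and then S3-C7. Judging progress requires a scale, and here the bond orders are of Wiberg's kind, in the IAO basis, at B3LYP-D3(BJ)/def2-SVP. Does either new bond run out in front in either member? S3-C7 and C2-C4 are about equally far along at the transition state of the chloro member, and S3-C7 and C2-C4 are about equally far along at the transition state of the bromo member.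

Where on the path do these structures stand? In the calculation, the transition state is early in both members. Do lengths or evenness of bonding separate them? The optimised structures answer this too: the two members are about the same in the C2-C4 distance, the S3-C7 distance, the mean share of their change in bond order that the two forming bonds have made and the synchronicity, all at the transition state.

Next comes the far end of the step, the products with their new ring. Does the halogen leave a mark there? Set side by side, the reaction energy in electronic energy between the separate, relaxed molecules of the two sides at ωB97M-V/def2-TZVP//B3LYP-D3(BJ)/def2-SVP in the gas phase for the chloro member, -91.9 kcal/mol, and that for the bromo member, -91.5 kcal/mol, are about the same.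

One check remains, on how the pair looks with the energies taken from the geometry calculation itself: the barrier in electronic energy above the separated molecules at B3LYP-D3(BJ)/def2-SVP in the gas phase for the chloro member, 8.3 kcal/mol, is higher than that for the bromo member, 7.2 kcal/mol.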